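`C=[C:2]=[N:8]/[CH:7]=[CH:4]/N>>C=[C:2]1[N:8]=[CH:7][CH:4]1N` is the first reaction, `C1[N:3]([CH:6]=[O:5])[C@H:12]1[CH3:13]>>C(/[N:3]=[CH:6]\[OH:5])[CH:12]=[CH2:13]` the second reaction. Which has the higher barrier, the closure of the ketenimine to a four-membered ring or the hydrogen transfer that opens the formyl aziridine, and is the gap between them of one width in electronic energy and in free energy?

The first reaction starts from `C=[C:2]=[N:8]/[CH:7]=[CH:4]/N`, an open chain of six heavy atoms. At one end stands a terminal methylene group, joined by a double bond to C2. C2 carries a further double bond to N8: two double bonds meet at one carbon atom, a ketenimine unit. N8 is joined by a single bond to C7, C7 by a double bond to C4, and C4 bears a primary amino group. One bond forms and none breaks. C4-C2 forms and joins the amino-bearing carbon to the central carbon of the ketenimine unit. N8-C2 drops to a single bond, C7-N8 rises to a double bond, and C7-C4 drops to a single bond. The product `C=[C:2]1[N:8]=[CH:7][CH:4]1N` is a ring of four atoms, three carbons and one nitrogen. The methylene group stays outside the ring, still doubly bonded to C2; the amino group stays on C4, which now has four single bonds. New at the end are the ring and the imine double bond inside it; gone is the cumulated pair of double bonds. Every hydrogen remains on the atom that held it at the start. At the saddle point the reacting atoms C2, N8, C7 and C4 form a ring of four atoms.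

The second reaction starts from `C1[N:3]([CH:6]=[O:5])[C@H:12]1[CH3:13]`, an aziridine: a ring of three atoms made of N3, C12 and an unlabelled methylene carbon. N3 bears a formyl group, C6 with its double bond to O5; nitrogen and formyl group make up an amide. C12 bears a methyl group, C13, and H13 is one of the three hydrogens of that methyl group. One bond forms and two break. O5-H13 forms, C13-H13 breaks, and C12-N3 breaks, which opens the three-membered ring. C13-C12 rises to a double bond, N3-C6 rises to a double bond, and C6-O5 drops to a single bond. The product `C(/[N:3]=[CH:6]\[OH:5])[CH:12]=[CH2:13]` is an open chain. N3 keeps the ring's former methylene carbon, which now links it to the vinyl group made of C12 and C13: an allyl group on nitrogen. The formyl group has turned into a hydroxyl-bearing imine carbon, C6, doubly bonded to N3 and singly bonded to O5. New at the end are the hydroxyl group, the terminal alkene and the imine; gone are the aziridine ring, the carbonyl group and the methyl group. At the saddle point the reacting atoms O5, H13, C13, C12, N3 and C6 form a ring of six atoms.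

The drawings show several common features. Each molecule holds one nitrogen atom inside the set of reacting atoms, each ends with a carbon-nitrogen double bond where a single bond stood, and in each the changing bonds run round a closed loop. The differences can be read off too. One reaction makes a ring and the other opens one; one molecule contains oxygen and the other a second nitrogen; the loops differ in the number of their atoms; one reaction only forms a bond, while the other also breaks two. Read off the lists of changing bonds, in the second reaction a hydrogen is among the atoms whose bonds form or break, in the first reaction none is; both start from one molecule and end as one.

The level is ωB97M-V/def2-TZVP on geometries from B3LYP-D3(BJ)/def2-SVP in the gas phase throughout; each barrier is counted from the minimum at the reactant end of the path. Temperature 298.15 K; zero-point and thermal terms from a frequency calculation at B3LYP-D3(BJ)/def2-SVP. The first reaction's barrier in kcal/mol: electronic energy 32.0; with zero-point energy 31.6; enthalpy 30.9; free energy (harmonic, 1 atm) 32.5; free energy (low modes after Grimme, 1 M) 32.4. From electronic energy to free energy, the second reaction's barrier in kcal/mol reads 36.7 (electronic energy), 33.8 (zero-point energy added), 33.2 (enthalpy), 34.7 (free energy, harmonic, 1 atm), 34.6 (free energy, low modes after Grimme, 1 M). Moving the standard state from 1 atm to 1 M leaves both free-energy barriers as they are: in each reaction one species goes in and one saddle point comes out. The low modes' treatment after Grimme moves the first reaction's barrier by -0.1 and the second's by -0.1 kcal/mol in the last step, apart from the standard state.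

For the ring closure and the hydrogen transfer set side by side, the second reaction's barrier is the higher in both: by 4.7 kcal/mol in electronic energy and by 2.2 kcal/mol in free energy (low modes after Grimme, 1 M), a gap narrower by 2.5 kcal/mol. Among computed ring closures of its own kind, the first reaction's zero-point step, -0.4 kcal/mol, lies above the last tenth of the 2,894 reactions from one molecule with no hydrogen among the atoms whose bonds form or break, whose changing bonds close a ring of four: median -1.9, first and last tenth -3.3 and -0.8 kcal/mol. Hydrogen transfers from carbon to oxygen are the group of reference for the aziridine opening: the second reaction's zero-point step, -2.9 kcal/mol, lies at the last tenth of the 345 reactions from one molecule, where a hydrogen goes from carbon to oxygen: median -4.1, first and last tenth -5.2 and -2.9 kcal/mol. Between the two reactions themselves, the calculation finds that adding zero-point energy moves the second reaction's barrier by -2.9 and the first reaction's by -0.4 kcal/mol: the second reaction's step is the lower by 2.5 kcal/mol. For the ketenimine and the aziridine, above 2,500 cm-1 the first reaction has six modes in the reactant and six at the saddle point, the second seven and six; in both the first count equals the number of bonds to hydrogen atoms. The bond C13-H13 breaks in the second reaction, and in the calculation the modes above 2,500 cm-1 move the first reaction's barrier by 0.0 and the second's by -4.3 kcal/mol: the second reaction's part is the lower by 4.3 kcal/mol; all other modes together move the first's by -0.4 and the second's by +1.4 kcal/mol. As in 79 of 100 pairs of this kind, the reaction with a hydrogen among the atoms whose bonds form or break has the lower zero-point step. The modes above 2,500 cm-1 are the stretches of the bonds to hydrogen; in the second reaction the one such bond that breaks has no stretch of that kind at the saddle point: it has become the motion over the barrier, which carries no zero-point energy: so the second reaction's barrier with zero-point energy falls.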